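The reaction as drawn carries a chlorine atom on one reacting carbon and a cyano group on another: `Cl[C:8]1=[CH:6][CH:5]=[CH:2]C1.N#C[C:4]#[CH:1]>>N#C[C:4]1=[CH:1][C@@H:2]2C[C@@:8]1(Cl)[CH:6]=[CH:5]2`. As drawn, from left to right, this step is a Diels-Alder reaction with an alkyne as the dienophile.

What is the diene? It is the five-membered ring `Cl[C:8]1=[CH:6][CH:5]=[CH:2]C1`. Its two double bonds are C8-C6 and C5-C2, and C6-C5 is the single bond between them. A methylene carbon closes the ring between C2 and C8. C8 bears the chlorine atom and C2 bears one hydrogen, while C6 and C5 each bear one hydrogen as well.

What is the alkyne? It is `N#C[C:4]#[CH:1]`, with C4-C1 as its reacting triple bond. C4 bears the cyano group and C1 bears one hydrogen. The triple bond inside the cyano group stands unchanged in the product.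

Which bonds form? Two do. C8-C4 forms between the carbon with the chlorine atom and the carbon with the cyano group. C2-C1 forms between the two carbons that each bear a hydrogen.

Which bonds change their order? C8-C6 drops to a single bond, C5-C2 drops to a single bond, and C6-C5 rises to a double bond. C4-C1, a triple bond in the alkyne, is a double bond in the product. At the saddle point the reacting atoms C8, C6, C5, C2, C1 and C4 form a ring of six atoms.

What is new in the product, `N#C[C:4]1=[CH:1][C@@H:2]2C[C@@:8]1(Cl)[CH:6]=[CH:5]2`? It is bridged: C8 and C2 are the bridgeheads, linked by the methylene carbon, by C6-C5 and by C4-C1. The chlorine atom stands on the bridgehead C8, next to the cyano group on C4.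

Both barriers are electronic energies in the gas phase, counted from the separated molecules, on geometries from B3LYP-D3(BJ)/def2-SVP. The barrier of this step: 17.9 kcal/mol at B3LYP/def2-SVP; 10.0 kcal/mol at B3LYP-D3(BJ)/def2-SVP; the move, -7.9 kcal/mol. Of its class 78 steps are computed alike: for them that move has a median of -8.5 kcal/mol, and eight of ten lie between -9.8 kcal/mol and -7.3 kcal/mol: this step lies inside that span. A next step of this class computed alike: its barrier at B3LYP/def2-SVP plus the class's median, give or take 1.3 kcal/mol, is what to expect at B3LYP-D3(BJ)/def2-SVP: it held in eight of ten or more of these steps. Tried on this step: 9.4 kcal/mol expected, 10.0 kcal/mol found at B3LYP-D3(BJ)/def2-SVP: off by 0.6 kcal/mol, inside the allowance. On the same geometries the more reliable ωB97M-V/def2-TZVP gives this step a barrier of 17.2 kcal/mol.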